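On seeing `C=CCOc1ccccc1OC(F)(F)F` and `C=CC[C@]1(OC(F)(F)F)C=CC=CC1=O`, the forecaster thought of an allyl group that would pass from oxygen to carbon in one motion. The drawn structures carry the bookkeeping. In the labelled reaction `FC(F)(F)O[c:2]1[c:8]([O:9][CH2:1][CH:11]=[CH2:6])cc[cH:3][cH:10]1>>FC(F)(F)O[C@:2]1([CH2:6][CH:11]=[CH2:1])[C:8](=[O:9])C=C[CH:3]=[CH:10]1` the allyl chain C1, C11, C6 hangs on the ether oxygen O9, which sits on ring carbon C8. Next to C8 stands C2, the ring carbon that bears the trifluoromethoxy group. O9-C1 breaks and C2-C6 forms. C8-O9 rises to a double bond, C1-C11 rises to a double bond, and C11-C6 drops to a single bond. In the product C2 carries four substituents other than hydrogen, and the benzene ring has become a cyclohexadienone.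

The forecaster reasoned that bond formation at a carbon already bearing a substituent would make this step harder than in the unsubstituted parent ether. It argued that the product could not regain its benzene ring by a simple tautomerisation, so that the price of breaking up the ring would have to be paid on the way to the saddle point. The forecaster thought that the trifluoromethoxy group would make C2 a poorer partner for the approaching alkene end. The boat arrangement was expected to cost something further over a chair. From these points the forecaster inferred its value for the barrier. For the geometry, the forecaster pictured a somewhat dissociative saddle point, in which the carbon-oxygen bond would be stretched beyond a normal single bond while the new carbon-carbon bond would still be long. It assumed that the bond orders would be about midway in their transfer, and it concluded that the transition state would be central.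

The calculated structure is a boat in which six of the eight labelled atoms make up the ring of changing bonds. The forming bond comes first, with C2-C6 measuring 2.25 Å at the transition state, against C2-C6 measuring 1.56 Å at the product end of the path. On this distance, the blind forecast of 2.30 Å for C2-C6 at the transition state was 0.05 Å too long, which counts as a hit. The breaking bond starts from O9-C1 measuring 1.44 Å at the reactant end of the path, and the optimised saddle point has O9-C1 measuring 2.30 Å at the transition state. The forecast of 2.05 Å for O9-C1 was 0.25 Å too short.

How far have the two bonds come in terms of bonding? A word on definitions is needed here: the charges are IAO charges and the bond orders are of Wiberg's kind, in the IAO basis, at B3LYP-D3(BJ)/def2-SVP. The saddle point shows a bond order of 0.34 for C2-C6 at the transition state and a bond order of 0.20 for O9-C1. Expressed as progress, C2-C6 has made 37% of its change in bond order, and O9-C1 has made 79% of its change in bond order. O9-C1 is further along than C2-C6 at the transition state, and along the path the bonds change in one stage. The bonds around them carry a bond order of 1.52 for C8-O9 at the transition state, a bond order of 1.58 for C1-C11 and a bond order of 1.39 for C11-C6. Within the six-membered carbocycle the computed values are a bond order of 1.11 for C2-C8, a bond order of 1.25 for C10-C2 and a bond order of 1.57 for C3-C10. The departing oxygen has a charge of -0.34 e on O9 at the reactant end of the path and a charge of -0.45 e on O9 at the transition state. For the pair of bonds as a whole, on average the two forming and breaking bonds stand at 58% of their change in bond order. Regarding the position of the saddle point along the path, the blind forecast that the transition state would be central holds: this is a central transition state.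

What remains is the energy, and for it a convention has to be fixed: energies are given in free energy (low modes after Grimme, 1 M) at ωB97X-D/def2-SVP//B3LYP-D3(BJ)/def2-SVP in the gas phase, unless something else is named, and a barrier is counted from the reactant at its lowest located minimum. The change from ether to dienone comes with a reaction energy of 11.6 kcal/mol in free energy (low modes after Grimme, 1 M) between the separate, relaxed molecules of the two sides at ωB97X-D/def2-SVP//B3LYP-D3(BJ)/def2-SVP in the gas phase. For the climb to the boat saddle point the calculation gives a barrier in free energy (low modes after Grimme, 1 M) above the reactant at its lowest located minimum at ωB97X-D/def2-SVP//B3LYP-D3(BJ)/def2-SVP in the gas phase that comes to 44.8 kcal/mol. Set against that figure, the blind forecast of 39.0 kcal/mol for the barrier in free energy (low modes after Grimme, 1 M) above the reactant at its lowest located minimum at ωB97X-D/def2-SVP//B3LYP-D3(BJ)/def2-SVP in the gas phase was 5.8 kcal/mol too low.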